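How high is the barrier for this silyl group to pass from oxygen to nitrogen, and how much room should I leave around that figure?

Good question, and the place to begin is with what sits at each reacting atom in the reaction as drawn: `C[SiH:3](C)[O:8]/[CH:4]=[CH:2]\[CH:9]=[N:7]\c1ccccc1Cl>>C[SiH:3](C)[N:7](c1ccccc1Cl)/[CH:9]=[CH:2]\[CH:4]=[O:8]`.

As drawn, from left to right, this step is a 1,5-shift of a silyl group from oxygen to nitrogen.

Take the silicon atom, Si3, on the left-hand side. It carries two methyl groups, one hydrogen and O8. O8 is bonded to C4, a carbon with one hydrogen, and C4 is double-bonded to C2. C2 also carries one hydrogen and is joined by a single bond to C9. C9 bears one hydrogen as well and is double-bonded to N7. N7 carries an ortho-chlorophenyl group: a phenyl ring with a chlorine on the ring carbon next to the one bonded to nitrogen. The reactant is therefore a silyl enol ether at one end and an imine at the other, linked through the C9-C2 single bond. Read along the chain O8, C4, C2, C9, N7: that makes five atoms, with the silyl group on O8 at one end and the aryl-bearing N7 at the other. Beyond the chain, each of the three carbons bears only its hydrogen.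

Now the bonds. At silicon, N7-Si3 forms and O8-Si3 breaks. Along the chain, C4-O8 rises to a double bond, C2-C4 drops to a single bond, C9-C2 rises to a double bond and N7-C9 drops to a single bond.

The product, `C[SiH:3](C)[N:7](/[CH:9]=[CH:2]\[CH:4]=[O:8])c1ccccc1Cl`, is new at both ends. O8 is now the carbonyl oxygen of an aldehyde at C4, and N7 now bears Si3, the ortho-chlorophenyl group and C9. Si3 keeps its two methyl groups and its hydrogen.

Electronic energies in the gas phase, barriers from the reactant at its lowest located minimum; both levels on geometries from B3LYP-D3(BJ)/def2-SVP.

This step's barrier reads 6.8 kcal/mol at M06-2X/def2-TZVP and 5.0 kcal/mol at ωB97M-V/def2-TZVP, a move by -1.8 kcal/mol.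

Its class, 49 steps computed alike, has a median of -1.2 kcal/mol for that change, with eight of ten from -1.9 kcal/mol to -0.6 kcal/mol: this step lies inside that span.

A next step of this class computed alike: its barrier at M06-2X/def2-TZVP plus the class's median, give or take 0.7 kcal/mol, is what to expect at ωB97M-V/def2-TZVP: it held in eight of ten or more of these steps.

On this step itself 6.8 kcal/mol with the median added gives 5.6 kcal/mol, 0.6 kcal/mol from the 5.0 kcal/mol at ωB97M-V/def2-TZVP: within that allowance; taken as it is, the barrier at M06-2X/def2-TZVP misses that at ωB97M-V/def2-TZVP by 1.8 kcal/mol; this step is one of the 49 steps counted.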